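`CC[C@@:9]1(c2cc(F)cc(F)c2)[CH2:6][C:1](=O)[O:7]1>>CC[C:9](c1cc(F)cc(F)c1)=[O:7].O=[C:1]=[CH2:6]`

`CC[C@:9]1(C2OCCO2)[CH2:6][C:1](=O)[O:7]1>>CC[C:9](C1OCCO1)=[O:7].O=[C:1]=[CH2:6]`

One class holds both reactions shown: taken from left to right as drawn, either one is a [2+2] cycloreversion of a beta-lactone to a ketene and a carbonyl compound.

The single change between the two structures is the group on C9, a 3,5-difluorophenyl group in the 3,5-difluorophenyl member and a 1,3-dioxolan-2-yl group in the 1,3-dioxolan-2-yl member. The first group is a benzene ring with two fluorines, each meta to the point of attachment. The second is a saturated five-membered ring with two oxygens, attached through the carbon between them.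

Each left-hand side is one molecule built on a four-membered ring of three carbons and one oxygen. Read round that ring, the atoms are C9, C6, C1 and O7, and C1 carries a carbonyl oxygen outside the ring. Each right-hand side is two molecules. One is ketene, made of C1, C6 and that carbonyl oxygen, and it is the same molecule for both members. The other is a ketone with O7 as its carbonyl oxygen.

Two ring bonds break, C6-C9 and O7-C1. The right-hand side has two double bonds that the left-hand side lacks: C6-C1 rises to a double bond, and C9-O7 rises to a double bond.

The changed group sits directly on C9, one of the atoms whose bonds change. On the left-hand side, C9 is bonded to C6 and O7, and C1 lies across the ring from it. The ketene holds none of the group; on the right-hand side it stands on C9, the carbonyl carbon of the ketone.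

The same structures, those optimised in the gas phase, are used in both media; two reaction energies within 1.0 kcal/mol of each other are too close to call; otherwise the more negative one is named as the lower; a reaction energy is, for both members, the difference between the separate, relaxed molecules of the two sides, left-hand side subtracted from right-hand side; the level B3LYP-D3(BJ)/def2-SVP and electronic energy are common to the four reaction energies.

The 3,5-difluorophenyl member has a reaction energy of 26.3 kcal/mol in the gas phase, the 1,3-dioxolan-2-yl member one of 33.3 kcal/mol; the 3,5-difluorophenyl member's reaction energy is the lower of the two, by 7.0 kcal/mol.

In a conductor-like polarizable continuum model of acetonitrile the 3,5-difluorophenyl member shows a reaction energy of 26.5 kcal/mol, the 1,3-dioxolan-2-yl member one of 32.7 kcal/mol; the two differ by 6.2 kcal/mol, with the 3,5-difluorophenyl member the lower.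

Run the 1,3-dioxolan-2-yl member's reaction forwards and the 3,5-difluorophenyl member's backwards, on paper: the energy of that exchange is the 1,3-dioxolan-2-yl member's reaction energy less the 3,5-difluorophenyl member's.

Between the gas phase and the conductor-like model of acetonitrile the shifts in reaction energy are +0.2 kcal/mol for the 3,5-difluorophenyl member, -0.6 kcal/mol for the 1,3-dioxolan-2-yl member; with its sign, the difference is +7.0 kcal/mol before and +6.2 kcal/mol after the change, 0.8 kcal/mol apart.

The count for this class covers 170 pairs built from 138 reactions: one reaction energy shifts by 0.4 kcal/mol and a pair's difference by 0.5 kcal/mol (median sizes); in eight pairs out of ten the difference changes by 1.0 kcal/mol at most; for the 136 pairs that can be ranked in the gas phase, the ranking in the conductor-like model of acetonitrile is the same in 129, reversed in none and too close to call in 7; this pair is part of that count.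

On a further pair from this class, estimate the difference in the conductor-like model of acetonitrile by the one in the gas phase; eight times out of ten the two lie within 1.0 kcal/mol; the lower member stays the lower in 129 of 136 pairs that can be ranked; for a single reaction energy the median shift, 0.4 kcal/mol, is not above the 0.5 kcal/mol by which a difference changes; the accuracy of the continuum model is not what these counts test.

In this pair the difference changes by 0.8 kcal/mol, within the rule's 1.0 kcal/mol; the 3,5-difluorophenyl member stays the lower member, in the gas phase and in the conductor-like model of acetonitrile.

How often such an estimate holds was counted on some computed cases of the class; for further cases it may hold less often.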